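The forecaster could see the structures, the bonds that change and what was asked. It could see no number from the calculation.

The reaction as drawn is `c1c[c:9](OC)[cH:6][cH:3]c1SC[C@H]1O[C@H]([C@H](O)[C@@H]1O)n1ccc([nH]c1=O)=O.[CH3:5]>>C(SC1C=C[C:9]([C@@H:6]([CH:3]=1)[CH3:5])OC)[C@@H]1[C@@H](O)[C@H]([C@@H](O1)n1c([nH]c(cc1)=O)=O)O`.

In kind, the step is an attack of a small carbon radical on a ring carbon of a six-membered aromatic ring.

The substrate's ring carries a methoxy group on C9 and a sulfur atom on the ring carbon opposite C9. That sulfur is joined through a methylene group to the sugar, and the sugar carries the base. The one bond that forms is C6-C5, between the methyl radical and ring carbon C6. The product is drawn with its radical centre on C9.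

How high should the barrier be? The forecaster pictured C6 changing from planar to tetrahedral. It reasoned that the unpaired electron would spread over C9, C3 and the ring carbon opposite C6. It expected the methoxy group to give a little stabilization. It thought the sulfur group would offer little direct help. The forecaster reasoned that the methyl radical was close to neutral in polarity. It thought the ring would neither strongly speed nor strongly slow the addition. It expected the electronic part of the barrier to resemble that of the same addition to a plain ring. The forecaster reasoned that joining two species into one would cost translational and rotational entropy. It assumed that the nucleoside part would not change that cost much, because the reaction lay far from the sugar and the base.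

How long should the forming bond be at the transition state? The forecaster reasoned that the step would release a moderate amount of energy. It thought a strong sigma bond would be gained at the expense of the aromatic ring. It expected an early transition state, with C6-C5 long and C6 only slightly pyramidalized.

What does the calculation say of the height? From here on, the measure is gas-phase free energy (Grimme's treatment of low modes, at 298 K and 1 atm), from the separated molecules.

The neural network potential OrbMol v2 supplied the geometries and energies.

The addition has a barrier that comes to 18.5 kcal/mol. The path began from a single initial conformer.

The blind forecast of 18.0 kcal/mol for the barrier turned out 0.5 kcal/mol too low.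

The reaction as a whole comes to a reaction energy of -4.8 kcal/mol between the separate, relaxed molecules of both sides.

What do the bonds around C6 look like? One ring bond shows C9-C6 measuring 1.40 Å at the path's start, C9-C6 at 1.42 Å in the transition state and C9-C6 at 1.50 Å at the path's product end. The other ring bond shows C6-C3 of length 1.38 Å at the path's start, C6-C3 at 1.40 Å at the saddle point and C6-C3 at 1.50 Å at the path's end.

That leaves the new bond. The product has C6-C5 measuring 1.54 Å at the path's end, and the saddle point has a C6-C5 distance of 2.19 Å in the transition state.

The guess of 2.30 Å for C6-C5 was 0.11 Å too long. The potential imitates ωB97M-V with def2-TZVPD. One shift fitted to DFT on steps of this kind raised the energy of the separated reactants by four tenths of a kcal/mol.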